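What is the barrier of the step below, given that one saddle point can be quoted as several numbers?

The ring of `C[C:13]1=[CH:10][CH2:9][CH2:8][CH:3]=[C:12]1C=O` has six members. C13 bears a methyl group, and C12 beside it bears a formyl group. Double bonds join C13 to C10 and C12 to C3, which leaves C9 and C8 as two saturated ring carbons side by side, C9 bearing H9 and C8 bearing H8. The other reactant, `[CH2:1]=[CH2:2]`, carries hydrogens alone on C1 and C2. Drawn with labels, the step is `C[C:13]1=[CH:10][CH2:9][CH2:8][CH:3]=[C:12]1C=O.[CH2:1]=[CH2:2]>>C[c:13]1[cH:10][cH:9][cH:8][cH:3][c:12]1C=O.[CH3:1][CH3:2]`. The step drawn here, read from left to right, is a transfer of two hydrogens from a dihydroarene to an alkene, drawn as one step. The bonds H9-C1 and H8-C2 form, while H9-C9 and C8-H8 break. C1-C2 drops to a single bond.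

How high is the climb to the saddle point of this change? To which kind of energy does each number belong, and from which zero is it counted?

Here the level is ωB97M-V/def2-TZVP//B3LYP-D3(BJ)/def2-SVP in the gas phase, energies are told in electronic energy and a barrier is measured from the separated molecules, save where something else is named. On that footing the calculation finds a 35.5 kcal/mol barrier at ωB97M-V/def2-TZVP//B3LYP-D3(BJ)/def2-SVP in the gas phase, in electronic energy, above the separated molecules. With zero-point energy included, the step has a 33.1 kcal/mol barrier at ωB97M-V/def2-TZVP//B3LYP-D3(BJ)/def2-SVP in the gas phase, in electronic energy with zero-point energy, above the separated molecules. In enthalpy, the climb comes out as a 32.2 kcal/mol barrier at ωB97M-V/def2-TZVP//B3LYP-D3(BJ)/def2-SVP in the gas phase, in enthalpy, above the separated molecules. As a free energy, the step has a 44.0 kcal/mol barrier at ωB97M-V/def2-TZVP//B3LYP-D3(BJ)/def2-SVP in the gas phase, in free energy (harmonic, 1 atm), above the separated molecules. The treatment of the low modes brings a 44.3 kcal/mol barrier at ωB97M-V/def2-TZVP//B3LYP-D3(BJ)/def2-SVP in the gas phase, in free energy (low modes after Grimme, 1 atm), above the separated molecules.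

The standard state of a free energy is the reference condition of each species, given for a dissolved species as a fixed concentration and for a gaseous one as a fixed pressure. At the molar standard state, the harmonic treatment brings a 42.1 kcal/mol barrier at ωB97M-V/def2-TZVP//B3LYP-D3(BJ)/def2-SVP in the gas phase, in free energy (harmonic, 1 M), above the separated molecules. With the low modes treated at that same standard state, the step has a 42.4 kcal/mol barrier at ωB97M-V/def2-TZVP//B3LYP-D3(BJ)/def2-SVP in the gas phase, in free energy (low modes after Grimme, 1 M), above the separated molecules.

Up to this point the count has started from the separated molecules. The two partners also form a complex, and from that minimum the calculation has a 37.2 kcal/mol barrier at ωB97M-V/def2-TZVP//B3LYP-D3(BJ)/def2-SVP in the gas phase, in electronic energy, above the complex of the two partners. As a free energy at the molar standard state, the same start brings a 36.3 kcal/mol barrier at ωB97M-V/def2-TZVP//B3LYP-D3(BJ)/def2-SVP in the gas phase, in free energy (low modes after Grimme, 1 M), above the complex of the two partners. How far apart do the two zeros lie? Counted from the complex of the two partners the barrier in electronic energy at B3LYP-D3(BJ)/def2-SVP in the gas phase is 2.5 kcal/mol higher than counted from the separated molecules. Keep basis-set superposition in mind: with a double-zeta basis, partners that sit close use each other's basis functions, so the complex and the saddle point both come out a few kcal/mol too low relative to the separated molecules.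

Where does the step lead? The path has a reaction energy of -42.9 kcal/mol at B3LYP-D3(BJ)/def2-SVP in the gas phase, in electronic energy, between the minima at the two ends of the path. The step shows a reaction energy of -39.6 kcal/mol at ωB97M-V/def2-TZVP//B3LYP-D3(BJ)/def2-SVP in the gas phase, in electronic energy, between the minima at the two ends of the path.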